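Two bonds have to be made in `C[CH:8]=[N+:9]=[N-:1].C[C:7](C1CCCC1)=[CH2:6]>>C[C@@H:8]1[N:9]=[N:1][CH2:6][C@:7]1(C)C1CCCC1`: C8-C7 and N1-C6. Nothing is drawn as breaking outright. C8-N9 drops to a single bond, and C7-C6 drops to a single bond. C8 is the diazo carbon, with a methyl group and one hydrogen on it. C7 carries a methyl group and the cyclopentyl ring, and C6 is the methylene end of the alkene. Read around the product, C8, N9, N1, C6 and C7 make a ring of five atoms, and C7 ends up as a carbon with four carbon neighbours. As drawn, from left to right, this step is a 1,3-dipolar cycloaddition of a diazo compound to an alkene.

As someone deciding whether to set this up, I have some plain questions. How high is the climb to the saddle point? From which starting point is that height counted, and how much does the choice of zero matter? How far does the number move when the same structures go to other methods? And where does the step end up?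

Here the level is ωB97M-V/def2-TZVP//B3LYP-D3(BJ)/def2-SVP in the gas phase, energies are told in electronic energy and a barrier is measured from the separated molecules, save where something else is named. The climb comes out as a barrier of 17.6 kcal/mol at ωB97M-V/def2-TZVP//B3LYP-D3(BJ)/def2-SVP in the gas phase, in electronic energy, above the separated molecules.

The same saddle point then carries a barrier of 20.8 kcal/mol at ωB97M-V/def2-TZVP//B3LYP-D3(BJ)/def2-SVP in the gas phase, in electronic energy, above the complex of the two partners. How far apart do the two zeros lie on the method that made the geometries? Counted from the complex of the two partners the barrier in electronic energy at B3LYP-D3(BJ)/def2-SVP in the gas phase is 4.4 kcal/mol higher than counted from the separated molecules. One caution: in a basis of this size each partner borrows the other's basis functions once the two are close, which lowers the complex and the transition state by a few kcal/mol against the separated molecules (basis-set superposition).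

Now the structures stay fixed and only the method for the energy changes. Level after level on the same structures (the saddle point and the minima on both sides, from B3LYP-D3(BJ)/def2-SVP), the barrier in electronic energy above the separated molecules in the gas phase reads 14.0 kcal/mol at B3LYP-D3(BJ)/def2-SVP, 15.7 kcal/mol at PBE0-D3(BJ)/def2-TZVP, 16.9 kcal/mol at ωB97X-D/6-311+G(d,p), 19.4 kcal/mol at ωB97X-D/def2-TZVP and 17.6 kcal/mol at ωB97M-V/def2-TZVP. Each of these can also be set against the method that produced the geometries. With B3LYP-D3(BJ)/def2-SVP as the reference, PBE0-D3(BJ)/def2-TZVP//B3LYP-D3(BJ)/def2-SVP gives a barrier, counted from the separated molecules, that is 1.7 kcal/mol higher, in electronic energy in the gas phase. Next, with B3LYP-D3(BJ)/def2-SVP as the reference, ωB97X-D/6-311+G(d,p)//B3LYP-D3(BJ)/def2-SVP gives a barrier, counted from the separated molecules, that is 2.9 kcal/mol higher, in electronic energy in the gas phase. Finally, with B3LYP-D3(BJ)/def2-SVP as the reference, ωB97X-D/def2-TZVP//B3LYP-D3(BJ)/def2-SVP gives a barrier, counted from the separated molecules, that is 5.4 kcal/mol higher, in electronic energy in the gas phase.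

Where does the step lead? It ends at the ring `C[C@@H]1N=NC[C@]1(C)C1CCCC1`. The step shows a -27.8 kcal/mol reaction energy at B3LYP-D3(BJ)/def2-SVP in the gas phase, in electronic energy, between the minima at the two ends of the path. The step has a -35.4 kcal/mol reaction energy at ωB97M-V/def2-TZVP//B3LYP-D3(BJ)/def2-SVP in the gas phase, in electronic energy, between the minima at the two ends of the path.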